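Which bonds change in the step `C/[N+:7]([CH2-:5])=[CH:8]/[C:2](C)=[O:6].CO[C:3]#[CH:1]>>CO[C:3]1=[CH:1][CH2:5][N:7](C)[C@H:8]1[C:2](C)=[O:6]`, and how high is its barrier?

The step drawn here, read from left to right, is a 1,3-dipolar cycloaddition of an azomethine ylide to an alkyne.

Two bonds have to be made: C8-C3, from the acetyl-bearing end of the ylide to the methoxy-bearing carbon of the alkyne, and C5-C1, from the methylene end of the ylide to the alkyne carbon that bears hydrogen. No bond has to be broken. The ylide is an open chain around N7, which bears a formal positive charge, a methyl group, a single bond to C5 and a double bond to C8. C5 bears a formal negative charge. C8 bears one hydrogen and an acetyl group, with C2 as its carbonyl carbon and O6 as its oxygen. In the product, the triple bond C3-C1 of the alkyne has become a double bond, and it lies in a ring of five atoms: C3, C1, C5, N7 and C8. N7 is a neutral amine nitrogen with three single bonds. C8 is a stereocentre, drawn with one defined configuration, and it holds hydrogen, the acetyl group, N7 and C3.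

Nothing was optimised in a solvent model: the gas-phase geometries are kept, and the energy in such a model is computed on them as they are; every barrier is taken from the separated molecules; barriers are told in electronic energy, at B3LYP-D3(BJ)/def2-SVP. For this step the calculation gives a barrier of 2.0 kcal/mol in the gas phase and of 3.8 kcal/mol in a conductor-like polarizable continuum model of toluene; the shift with the change of medium is +1.8 kcal/mol. With 142 steps of this class counted, the barrier shifts by a median of +1.4 kcal/mol, in eight of ten steps by +1.0 kcal/mol to +1.7 kcal/mol; this step belongs to those counted and lies above that span. For a further step that belongs to this class, the barrier in the gas phase plus 1.4 kcal/mol serves as the estimate of the one in the conductor-like model of toluene; the margin that goes with the estimate is 0.4 kcal/mol (so far does the span reach from its median); the margin is as wide as the shift scatters in the class and says nothing of a model's accuracy. This step's barrier by the rule is 2.0 kcal/mol plus 1.4 kcal/mol, which is 3.4 kcal/mol; the barrier computed in the conductor-like model of toluene is 3.8 kcal/mol; the two lie 0.4 kcal/mol apart, inside the margin; had nothing been added, 1.8 kcal/mol would lie between the two; a step past the span's end nearer the median may still be inside the margin, which goes by the longer side.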